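Start at the reactant end of the path, with every bond of the molecule still as drawn: `COc1cccc([C:5]2=[CH:7][C@@H:1](C)[O:8][C:3](=O)[CH2:4]2)c1>>COc1cccc([C:5](/[CH:7]=[CH:1]\C)=[CH2:4])c1.O=[C:3]=[O:8]`.

The step drawn here, read from left to right, is a retro-hetero-Diels-Alder loss of carbon dioxide from a 3,6-dihydro-2-pyranone to a diene.

What is the molecule at this end? It is a six-membered ring that runs C5, C7, C1, O8, C3, C4 and back to C5. C5 and C7 share the one double bond inside the ring. O8 is the ring oxygen, and its neighbour C3 is a carbonyl carbon with an oxygen outside the ring, which makes this part of the ring a cyclic ester. C4 is a methylene group lying between C3 and C5.

What do the reacting atoms carry? C5 bears a phenyl ring, and that phenyl ring has a methoxy group meta to C5. C7 carries one hydrogen. C1 carries a methyl group and one hydrogen, and it is the one stereocentre of the molecule. C4 carries two hydrogens and no other group. C3 carries only its carbonyl oxygen.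

Which bonds break? Two do, C4-C3 and C1-O8, and both are ring bonds. They are the two bonds that tie the C3 and O8 pair to the carbon chain, and cutting them frees that pair with the carbonyl oxygen as one small molecule. No new bond appears between atoms that were apart in the reactant.

What becomes of the bonds that stay? O8-C3 rises to a double bond, and the small molecule is carbon dioxide, `O=C=O`. In the carbon chain, C4-C5 rises to a double bond, C7-C1 rises to a double bond, and C5-C7 drops to a single bond. The four carbons C4, C5, C7 and C1 make up the diene `[CH2:4]=[C:5](/[CH:7]=[CH:1]\C)c1cccc(OC)c1`. One end of it is the methylene carbon C4, and the other is C1 with its methyl group and one hydrogen. The phenyl ring stays on C5 and the methoxy group stays on the phenyl ring. C1 is a stereocentre no longer.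

Where on the path between these two ends does the saddle point lie, and where does this step stand among its like?

Counted from the minimum at the reactant end of the path, the energies are electronic, at B3LYP-D3(BJ)/def2-SVP in the gas phase; how far a bond has come is measured by the share made of its change in Wiberg bond order from end to end of the path. The barrier comes to 39.4 kcal/mol, the reaction energy to +1.5 kcal/mol. At the saddle point C4-C3 measures 1.71 Å (bond order 0.67) and C1-O8 measures 2.29 Å (bond order 0.22). 53%: so far, on the mean, the two breaking bonds have come at the saddle point; over 409 steps of the class, computed alike, the median is 53%, and the middle eight tenths run from 50% to 56%: this step lies inside that span. These steps split at their median reaction energy, -0.4 kcal/mol: the half with the lower reaction energies has its saddle points at a median of 53%, the other half at 54%: within a point of each other: in this class the two halves do not part; this step is of the half with the higher reaction energies. Three classes, computed alike and ordered by their median reaction energies, each with that median and, behind it, the median of how far the bonds have come at its saddle points: an allylboration of an aldehyde, 67 steps: -36.4 kcal/mol, 38%; a 1,3-dipolar cycloaddition of a nitrone to an alkene, 415 steps: -20.9 kcal/mol, 39%; this step's class, 409 steps: -0.4 kcal/mol, 53%. In 0 of every 100 steps of this step's class the bond that stands in C4-C3's place is further along at the saddle point than the one in C1-O8's, in 100 the other way round; in 0 the two are level or no call can be made; in this step C1-O8 is the further along. A next step of this step's class has 3 points to allow for around the class's median: eight of ten or more of its steps keep within that.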